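The bonds to watch stand in this drawing: `CC[C:7]1=[C:2](C#N)[C@@H:3]2O[C@H:1]1[CH:9]=[CH:6]2>>CC[C:7]#[C:2]C#N.o1[cH:3][cH:6][cH:9][cH:1]1`. Two bonds break, C3-C2 and C1-C7. C2 carries the cyano group and C7 the ethyl group, and these two atoms stay joined as C7-C2 rises to a triple bond. In the other fragment, C3-C6 and C9-C1 rise to double bonds, and C6-C9 drops to a single bond. The oxygen bridge between C3 and C1 stays in place and ends up as the ring oxygen.

As drawn, from left to right, this step is a retro-Diels-Alder loss of an alkyne from a 7-oxanorbornadiene to a furan.

That leaves us with questions for the board. How high is the saddle point of this step? From which point do we count it? How far does that number move when we keep the geometries and change the level, and how far when we add a solvent continuum? And where does the step lead?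

We need one convention before any number. What follows is electronic energy at ωB97M-V/def2-TZVP on geometries from B3LYP-D3(BJ)/def2-SVP in the gas phase wherever nothing else is named, with each barrier counted from the reactant at its lowest located minimum. On that footing, the climb comes to a 39.5 kcal/mol barrier in electronic energy above the reactant at its lowest located minimum at ωB97M-V/def2-TZVP//B3LYP-D3(BJ)/def2-SVP in the gas phase.

Now the starting point. The left side holds one molecule. The path itself begins at a minimum of its own, and that gives us a second place to count from. The same saddle point then carries a 39.1 kcal/mol barrier in electronic energy above the minimum at the reactant end of the path at ωB97M-V/def2-TZVP//B3LYP-D3(BJ)/def2-SVP in the gas phase.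

Next we turn to the level. On the geometries optimised at B3LYP-D3(BJ)/def2-SVP, the saddle point's and those of the minima on both sides, the barrier in electronic energy above the reactant at its lowest located minimum in the gas phase comes to 31.7 kcal/mol at B3LYP-D3(BJ)/def2-SVP, 30.5 kcal/mol at B3LYP-D3(BJ)/def2-TZVP, 37.2 kcal/mol at PBE0-D3(BJ)/def2-SVP, 36.5 kcal/mol at PBE0-D3(BJ)/def2-TZVP and 39.5 kcal/mol at ωB97M-V/def2-TZVP. Set against the geometry's own level, in electronic energy in the gas phase, the change from B3LYP-D3(BJ)/def2-SVP to B3LYP-D3(BJ)/def2-TZVP//B3LYP-D3(BJ)/def2-SVP lowers the barrier, counted from the reactant at its lowest located minimum, by 1.2 kcal/mol. Turning to the second functional, in electronic energy in the gas phase, the change from B3LYP-D3(BJ)/def2-SVP to PBE0-D3(BJ)/def2-SVP//B3LYP-D3(BJ)/def2-SVP raises the barrier, counted from the reactant at its lowest located minimum, by 5.5 kcal/mol. With its bigger basis set, in electronic energy in the gas phase, the change from B3LYP-D3(BJ)/def2-SVP to PBE0-D3(BJ)/def2-TZVP//B3LYP-D3(BJ)/def2-SVP raises the barrier, counted from the reactant at its lowest located minimum, by 4.8 kcal/mol.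

Last come the continuum media. Going from the gas phase to a conductor-like polarizable continuum model of acetonitrile at B3LYP-D3(BJ)/def2-SVP, in electronic energy, moves the barrier, counted from the reactant at its lowest located minimum, by 0.6 kcal/mol, which counts as about the same, and going from the gas phase to the SMD (solvation model based on density) continuum model of acetonitrile at B3LYP-D3(BJ)/def2-SVP, in electronic energy, moves the barrier, counted from the reactant at its lowest located minimum, by 0.2 kcal/mol, which counts as about the same. For the second solvent, going from the gas phase to a conductor-like polarizable continuum model of toluene at B3LYP-D3(BJ)/def2-SVP, in electronic energy, moves the barrier, counted from the reactant at its lowest located minimum, by 0.2 kcal/mol, which counts as about the same, and going from the gas phase to the SMD (solvation model based on density) continuum model of toluene at B3LYP-D3(BJ)/def2-SVP, in electronic energy, moves the barrier, counted from the reactant at its lowest located minimum, by 0.1 kcal/mol, which counts as about the same.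

So where does the step lead? The step has a 6.8 kcal/mol reaction energy in electronic energy between the minima at the two ends of the path at B3LYP-D3(BJ)/def2-SVP in the gas phase. The step shows a 12.3 kcal/mol reaction energy in electronic energy between the minima at the two ends of the path at ωB97M-V/def2-TZVP//B3LYP-D3(BJ)/def2-SVP in the gas phase.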